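What barrier does the ring closure `C/[CH:6]=[N:9]\[C:8](C)=[CH:1]/N>>C[CH:6]1[N:9]=[C:8](C)[CH:1]1N` have at each of four levels of theory, on one set of optimised structures?

One new bond has to be made, C1-C6, and no bond breaks outright. In the same step C8-C1 drops to a single bond, C8-N9 rises to a double bond and C6-N9 drops to a single bond. In the reactant the chain runs from C6 through N9 and C8 to C1, with a methyl group on C6, a second methyl group on C8 and an amino group on C1. Each of these groups stays on its carbon and the ends of the chain join, so the product is a four-membered ring with one nitrogen in it. At the saddle point the reacting atoms C1, C6, N9 and C8 form a ring of four atoms. That saddle point and the minima on both sides were optimised at B3LYP-D3(BJ)/def2-SVP in the gas phase, and every other level is a single point on those structures.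

Three questions stand open. How high is the barrier at the level of the optimisation? What does each single point give for the same saddle point and minima? How far does each of those barriers lie from the first one?

Barriers are counted from the minimum at the reactant end of the path; unless something else is named they are given in electronic energy, in the gas phase, at B3LYP-D3(BJ)/def2-SVP. The optimised structures give the ring closure a barrier in electronic energy above the minimum at the reactant end of the path at B3LYP-D3(BJ)/def2-SVP in the gas phase that comes to 54.8 kcal/mol. The first single point gives a barrier in electronic energy above the minimum at the reactant end of the path at B3LYP/def2-SVP//B3LYP-D3(BJ)/def2-SVP in the gas phase that comes to 54.4 kcal/mol. A second one returns a barrier in electronic energy above the minimum at the reactant end of the path at M06-2X/def2-TZVP//B3LYP-D3(BJ)/def2-SVP in the gas phase that comes to 57.1 kcal/mol. The third comes out as a barrier in electronic energy above the minimum at the reactant end of the path at ωB97M-V/def2-TZVP//B3LYP-D3(BJ)/def2-SVP in the gas phase that comes to 54.7 kcal/mol.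

Now the other end of the path. What separates the two minima at these same levels? On the optimised structures the step has a reaction energy in electronic energy between the minima at the two ends of the path at B3LYP-D3(BJ)/def2-SVP in the gas phase that comes to 9.6 kcal/mol. The first single point gives a reaction energy in electronic energy between the minima at the two ends of the path at B3LYP/def2-SVP//B3LYP-D3(BJ)/def2-SVP in the gas phase that comes to 8.4 kcal/mol. The second gives a reaction energy in electronic energy between the minima at the two ends of the path at M06-2X/def2-TZVP//B3LYP-D3(BJ)/def2-SVP in the gas phase that comes to 6.7 kcal/mol. The third gives a reaction energy in electronic energy between the minima at the two ends of the path at ωB97M-V/def2-TZVP//B3LYP-D3(BJ)/def2-SVP in the gas phase that comes to 3.6 kcal/mol.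

Each single point can now be set against the barrier at the level of the optimisation, in the same order. In electronic energy in the gas phase, the change from B3LYP-D3(BJ)/def2-SVP to B3LYP/def2-SVP//B3LYP-D3(BJ)/def2-SVP moves the barrier, counted from the minimum at the reactant end of the path, by 0.4 kcal/mol, which counts as about the same. Next, in electronic energy in the gas phase, the change from B3LYP-D3(BJ)/def2-SVP to M06-2X/def2-TZVP//B3LYP-D3(BJ)/def2-SVP raises the barrier, counted from the minimum at the reactant end of the path, by 2.3 kcal/mol. Finally, in electronic energy in the gas phase, the change from B3LYP-D3(BJ)/def2-SVP to ωB97M-V/def2-TZVP//B3LYP-D3(BJ)/def2-SVP moves the barrier, counted from the minimum at the reactant end of the path, by 0.1 kcal/mol, which counts as about the same.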